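The bonds to break in `C[C:8]1=[C:5](c2ccco2)[CH2:1][C:7](=[O:2])[CH2:3]1>>C[C:8]([C:5](c1ccco1)=[CH2:1])=[CH2:3].[C-:7]#[O+:2]` are C1-C7 and C3-C7, the two links that hold the ketone carbon C7 in its ring, and the drawing asks for no new bond between atoms that were apart. The reactant is a ring of five carbons: C7 carries O2 as a ketone, the methylene carbons C1 and C3 flank it on either side, and C5 and C8 complete the ring through a carbon-carbon double bond. C1 is joined to C5, and C3 is joined to C8. On C5 sits a furan ring, attached through the carbon next to the furan oxygen; on C8 sits a methyl group. C7 leaves with O2 as a free molecule of carbon monoxide, with C7-O2 rising from a double to a triple bond, and the ring is open. In the other product, C1-C5 rises to a double bond, C8-C3 rises to a double bond, and C5-C8 drops to a single bond, which makes an open-chain diene with C1 and C3 as its methylene ends.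

As drawn, this reaction is a cheletropic loss of carbon monoxide from a cyclic ketone to a diene; a card (a summary in numbers, counted over reactions of one class) of that class is counted over 32 such reactions that we have computed ourselves; all of them start from a 3-cyclopentenone with a chloro, methoxycarbonyl, methyl, phenyl or trifluoromethyl group on one double-bond carbon and an aryl or hetaryl group on the other. From member to member of the card the group on the other double-bond carbon changes. Energies are electronic energies at ωB97M-V/def2-TZVP//B3LYP-D3(BJ)/def2-SVP in the gas phase; a barrier counts from the minimum at the reactant end of the path. The barriers on the card centre on a median of 57.3 kcal/mol and, for eight of ten, stay between 55.0 kcal/mol and 58.1 kcal/mol. The card's test on itself: each member is left out in turn and given the median of the others; the mean absolute error is 0.9 kcal/mol, and 81% of the estimates lie within two kcal/mol. This reaction's own estimate, made without it, is 57.3 kcal/mol. Computed, this reaction's barrier comes to 59.7 kcal/mol. This reaction's barrier falls over the upper end of the span of eight of ten of the card's barriers. Estimate and calculation lie 2.4 kcal/mol apart, the estimate too low; on the mean the card errs by 0.9 kcal/mol, so this miss is the larger. Of the two breaking bonds the card counts, in each reaction, the shorter and the longer; at the saddle point, for the shorter breaking bond (C1-C7 here) eight of ten of the card's reactions have 2.07 Å to 2.12 Å, the card estimates 2.09 Å, and the calculation gives 2.05 Å; for the longer breaking bond (C3-C7 here) eight of ten of the card's reactions have 2.13 Å to 2.19 Å, the card estimates 2.16 Å, and the calculation gives 2.22 Å.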